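The step under discussion is drawn as `C[C:1][O:8]C.C1CCC([SiH3:7])C1>>C[C@H:1]([O:8]C)[SiH2:7]C1CCCC1`. The structures alone already say a good deal. On the left, C1 has just two neighbours: a methyl group and O8, and O8 carries a second methyl group. In the other partner, Si7 bears a five-membered carbocyclic ring, two hydrogens and H7. On the right of the arrow, C1 bears four groups: the methyl group, O8, Si7 and the former H7. Si7 keeps the ring and its two hydrogens, and H7 has passed from Si7 to C1.

As drawn, from left to right, this step is an insertion of a singlet carbene into the Si-H bond of a hydrosilane.

Three drawn bonds are therefore at issue: C1-Si7 forms, C1-H7 forms and Si7-H7 breaks. The saddle point and the minima on both sides were optimised at B3LYP-D3(BJ)/def2-SVP, and M06-2X/6-311+G(d,p) and ωB97M-V/def2-TZVP enter as single points on those geometries. What follows concerns this one saddle point and these three levels, and it passes judgement on none of them. Two questions stay open. How far does the barrier differ from level to level, and how high is it at each?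

For the energies, barriers are counted from the complex of the two partners; unless something else is named they are given in electronic energy, in the gas phase, at B3LYP-D3(BJ)/def2-SVP. Turning to the single points, in electronic energy in the gas phase, the change from B3LYP-D3(BJ)/def2-SVP to M06-2X/6-311+G(d,p)//B3LYP-D3(BJ)/def2-SVP raises the barrier, counted from the complex of the two partners, by 1.3 kcal/mol. For the remaining level, in electronic energy in the gas phase, the change from B3LYP-D3(BJ)/def2-SVP to ωB97M-V/def2-TZVP//B3LYP-D3(BJ)/def2-SVP moves the barrier, counted from the complex of the two partners, by 0.7 kcal/mol, which counts as about the same.

The barriers themselves can now be stated in the same order, beginning from the level of the geometries: with the saddle point and the minima on both sides kept as optimised at B3LYP-D3(BJ)/def2-SVP, the barrier in electronic energy above the complex of the two partners in the gas phase comes to 2.5 kcal/mol at B3LYP-D3(BJ)/def2-SVP, 3.8 kcal/mol at M06-2X/6-311+G(d,p) and 3.2 kcal/mol at ωB97M-V/def2-TZVP.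

A further question concerns the two ends of the path, the complex of the partners and the product in which C1 carries Si7 and the former H7. How much energy separates these minima at each level? The optimised structures give a reaction energy in electronic energy between the minima at the two ends of the path at B3LYP-D3(BJ)/def2-SVP in the gas phase that comes to -60.6 kcal/mol. The next single point gives a reaction energy in electronic energy between the minima at the two ends of the path at M06-2X/6-311+G(d,p)//B3LYP-D3(BJ)/def2-SVP in the gas phase that comes to -61.6 kcal/mol. The remaining one gives a reaction energy in electronic energy between the minima at the two ends of the path at ωB97M-V/def2-TZVP//B3LYP-D3(BJ)/def2-SVP in the gas phase that comes to -59.3 kcal/mol.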